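Let us start with what stands on the board: `COc1cccc([C:2]#[N+:1][CH-:4][C:5](OC)=[O:3])c1>>COc1cccc(-[c:2]2[o:3][c:5](OC)[cH:4][n:1]2)c1`. C2 carries a benzene ring with a methoxy group on it, and a triple bond joins C2 to N1. N1 bears a formal positive charge and C4 a formal negative charge. C4 carries one hydrogen and is joined to C5, the carbonyl carbon of an ester group, which holds O3 and a methoxy group. The right-hand structure holds a five-membered ring.

The step drawn here, read from left to right, is a ring closure of a C-acyl nitrile ylide to an oxazole.

Now we go through the bonds. C2-O3 forms. C5-O3 drops to a single bond, and C4-C5 gains double-bond character. C2-N1 is drawn triple on the left and as a ring bond on the right. That leaves us several open questions. How long is C2-O3 at the saddle point? Where between the two ends of the path does that saddle point lie? How do the charges on C2 and O3 compare at the two points? How high is the climb, and where does the step end?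

We take the saddle point, a structure with a single imaginary frequency of 202i cm-1. The optimised geometry has C2-O3 at 2.24 Å at the transition state, against C2-O3 at 1.38 Å at the product end of the path. The charges are IAO charges and the bond orders are of Wiberg's kind, in the IAO basis, at B3LYP-D3(BJ)/def2-SVP. In the calculation, C2-O3 has made 19% of its change in bond order at the transition state. The other bonds on our list stand as C5-O3 with a bond order of 1.51, C4-C5 with a bond order of 1.22 and C2-N1 with a bond order of 2.12. This is an early transition state, and along the path the bonds change in one stage.

Next we look at the two atoms of the new bond. At the carbon end we read C2 with a charge of 0.07 e at the reactant end of the path and C2 with a charge of 0.23 e at the transition state. At the oxygen end we read O3 with a charge of -0.50 e at the reactant end of the path and O3 with a charge of -0.51 e at the transition state.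

Now for the climb. Here the level is ωB97M-V/def2-TZVP//B3LYP-D3(BJ)/def2-SVP in the gas phase, energies are told in electronic energy and a barrier is measured from the minimum at the reactant end of the path, save where something else is named. For this step the calculation gives a barrier of 5.9 kcal/mol at ωB97M-V/def2-TZVP//B3LYP-D3(BJ)/def2-SVP in the gas phase, in electronic energy, above the minimum at the reactant end of the path. The step ends with a -28.8 kcal/mol reaction energy at ωB97M-V/def2-TZVP//B3LYP-D3(BJ)/def2-SVP in the gas phase, in electronic energy, between the minima at the two ends of the path.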